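`C[Si](C)(C)C/[N:3]=[CH:7]/[O:2][C:8](C)=O>>C[Si](C)(C)C[N:3]([C:8](C)=O)[CH:7]=[O:2]`

`CC(C)/[N:3]=[CH:7]/[O:2][C:8](C)=O>>CC(C)[N:3]([C:8](C)=O)[CH:7]=[O:2]`

The two reactions shown share their class: either one, taken from left to right as drawn, is a Mumm rearrangement.

The single change between the two reactions is the group on N3: the (trimethylsilyl)methyl member carries a (trimethylsilyl)methyl group there, the isopropyl member an isopropyl group. On the left-hand side of each reaction stands one open-chain molecule in which N3 is joined by a double bond to C7; C7 bears one hydrogen and O2, and O2 bears C8, the carbonyl carbon of an acetyl group. On the right-hand side stands a single molecule, an isomer of it, in which N3 carries both C7 and C8 through single bonds, and C7 with its hydrogen and O2 forms a formyl group. The right-hand side has a new bond N3-C8, and the bond O2-C8 is lost. C7-O2 rises to a double bond, and C7-N3 drops to a single bond. The changed group sits directly on N3, an atom whose bonds change, on both sides of the reaction. In the isopropyl member the carbon on N3 is the central carbon bearing two methyl groups; in the (trimethylsilyl)methyl member it is a methylene carbon, and the silicon with its three methyl groups stands one atom further off from N3.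

Neither kind of energy has structures of its own: structures and harmonic frequencies are those of B3LYP-D3(BJ)/def2-SVP; reaction energies are ranked with their signs, the more negative being the lower, and not ranked at 1.0 kcal/mol or less apart; a reaction energy is, for both members, the difference between the reactant and the product, each at its lowest located minimum, left-hand side subtracted from right-hand side; the level B3LYP-D3(BJ)/def2-SVP and the gas phase are common to the four reaction energies; in the free energies the temperature is 298.15 K and each molecule is an ideal gas at 1 atm. The (trimethylsilyl)methyl member has a reaction energy of -18.8 kcal/mol in electronic energy, the isopropyl member one of -16.6 kcal/mol, so that the (trimethylsilyl)methyl member lies 2.2 kcal/mol lower. The (trimethylsilyl)methyl member's reaction energy in free energy amounts to -16.6 kcal/mol, the isopropyl member's to -14.5 kcal/mol; the two differ by 2.1 kcal/mol, with the (trimethylsilyl)methyl member the lower. The isopropyl member's reaction energy less the (trimethylsilyl)methyl member's equals the energy of an exchange on paper, in which the isopropyl member's reaction runs forwards and the (trimethylsilyl)methyl member's backwards. On going from electronic energy to free energy the reaction energy of the (trimethylsilyl)methyl member shifts by +2.2 kcal/mol, the one of the isopropyl member by +2.1 kcal/mol; that takes the difference from +2.2 kcal/mol to +2.1 kcal/mol: a change of 0.1 kcal/mol. The count for this class covers 136 pairs built from 109 reactions: a pair's difference changes by a median of 0.6 kcal/mol, against 1.6 kcal/mol for a reaction energy alone, both as sizes; in eight pairs out of ten the change is 1.0 kcal/mol or less; a lower member can be named in electronic energy in 96 pairs: in free energy the same member is lower in 91, the other in none, and the call is too close in 5; this pair was itself counted. Given a further pair from this class, carry the difference in electronic energy over unchanged; eight times out of ten the difference in free energy lies within 1.0 kcal/mol of that; the ranking is kept in 91 of 96 ranked pairs; one reaction energy alone shifts by 1.6 kcal/mol in the median, at least double the 0.6 kcal/mol of a difference; what is measured is the change of the kind of energy, not the error of the harmonic treatment. Carried over unchanged, this pair's difference would be off by 0.1 kcal/mol, within the 1.0 kcal/mol allowed; the ranking is the same both times: the (trimethylsilyl)methyl member lies lower in electronic energy and in free energy.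

How often such an estimate holds was counted on some computed cases of the class; for further cases it may hold less often.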